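The groups at the reacting atoms can be read off the structures in `COC(=O)C[N-:7]/[N+:3](C)=[N:8]/C.C[CH:9]=[CH2:1]>>COC(=O)C[N:7]1[N:3](C)[N:8](C)[CH2:1][C@@H:9]1C`. As drawn, from left to right, this step is a 1,3-dipolar cycloaddition of an azimine to an alkene.

On the left stands the azimine `C/[N:8]=[N+:3](\C)[N-:7]CC(=O)OC`, an open chain of three nitrogen atoms, N7, N3 and N8. Its end atom N7 carries the formal negative charge and bears a methylene group, and that methylene group is joined to the carbon of a methyl ester group. The central atom N3 carries the formal positive charge and a methyl group. The far end atom, N8, also bears a methyl group and is joined to N3 by a double bond, while N3-N7 is drawn as a single bond. The alkene `[CH2:1]=[CH:9]C` has two different ends: C9 bears a methyl group and a hydrogen atom, and C1 is a methylene end with two hydrogen atoms.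

Two bonds form in this step, and each joins an end of the nitrogen chain to an end of the alkene. N8, with its methyl group, bonds to the methylene end C1, which makes the new bond N8-C1. N7, with its ester-bearing side chain, bonds to C9, which makes the new bond N7-C9. N8-N3 drops to a single bond, and C1-C9 drops to a single bond.

The product `COC(=O)C[N:7]1[C@@H:9](C)[CH2:1][N:8](C)[N:3]1C` is a saturated five-membered ring of three nitrogen atoms and two carbon atoms, free of formal charges, in which C9 is a stereocentre bearing its methyl group and a hydrogen atom.

Both barriers are electronic energies in the gas phase, counted from the separated molecules, on geometries from B3LYP-D3(BJ)/def2-SVP. The transition state computed for this step is the endo one. -8.6 kcal/mol: by so much this step's barrier moves from B3LYP/def2-SVP, 30.0 kcal/mol, to B3LYP-D3(BJ)/def2-SVP, 21.4 kcal/mol. That move has a median of -10.3 kcal/mol in its class (162 steps computed alike) and runs from -11.6 kcal/mol to -8.5 kcal/mol in eight of ten: this step lies inside that span. For a next step of this class computed alike: add the class's median to the barrier at B3LYP/def2-SVP and allow for 1.8 kcal/mol: in eight of ten or more of these steps the sum lay that near the barrier at B3LYP-D3(BJ)/def2-SVP. For this step too the sum came within the allowance: 19.7 kcal/mol, 1.7 kcal/mol from its barrier at B3LYP-D3(BJ)/def2-SVP; with nothing added the two barriers lie 8.6 kcal/mol apart; this step is one of the 162 steps counted.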